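Start with what is made and unmade in this step: `CC(=O)NC[C@H]1CN(c2ccc([C:7](C)=[O:5])c(C)c2)C(=O)O1.[IrH+:1]<-1<-2<-3<-45(<-[cH]6[cH]4[cH-]3[cH]2[cH]61)<-[NH2:6]CC[N:2]5S(=O)(=O)c1ccc(C)cc1>>CC(=O)NC[C@H]1CN(c2ccc([C@H:7](C)[OH:5])c(C)c2)C(=O)O1.[Ir+:1]<-1<-2<-3<-45([NH:6]CC[N:2]5S(c5ccc(cc5)C)(=O)=O)<-[cH-]5[cH]1[cH]2[cH]4[cH]35`. By the drawing, C7-H1 and O5-H6 form, and Ir1-H1 and N6-H6 break. The step is a transfer of two hydrogens, one from iridium and one from nitrogen, to a carbonyl group. What sits on the metal? At the start Ir1 holds cyclopentadienyl and a tosylated ethylenediamine. Energies and structures were produced by a neural network potential named OrbMol v2. How do you read the marks around the metal? Arrows in the drawing mark atoms through which ligands lend electrons to the metal, and arrows from neighbouring carbons stand together for one side-on hold. Look closer at that ligand: an ethylene bridge joins N6 to N2, closing a chelate ring with Ir1, and N2 carries the sulfonyl group, whose benzene ring bears a methyl group. Now the partner. It is a ketone: C7 carries a methyl group and a benzene ring, and that ring holds a methyl group of its own and the nitrogen of an oxazolidinone ring. The oxazolidinone ring has a drawn stereocentre at the carbon bearing its acetamide side arm. Read the far side of the drawing too: the ketone ends as a secondary alcohol with a drawn stereocentre at C7, and N6 keeps a hydrogen of its own on the metal.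

What does the drawing leave open? What charge does the whole carry? The whole is neutral, as the charges drawn on the metal and on its ring cancel. Are the drawn molecules apart or together? The two drawn molecules form one complex at the start and at the end. And how do they lie against each other? In the arrangement computed, the aromatic ring on C7 faces the ring ligand of Ir1.

Now follow the moving hydrogens through the shape. At the start Ir1-H1 is 1.59 Å, at the saddle point 1.85 Å, and N6-H6 is 1.02 Å at the start and 1.21 Å in the transition structure. At the transition state the hydride lies nearer to carbon than to the metal but still bridges both, and the proton is on the move, and at the transition state the angle Ir1-H1-C7 comes to 144°. C7-H1 is 1.24 Å at the saddle and 1.10 Å at the end, and O5-H6 is 0.97 Å at the end. The saddle-point length of O5-H6 is left out, as the method fixes it less well. Turn to the ketone. O5-C7 moves from 1.22 Å at the start to 1.33 Å at the transition state and to 1.42 Å at the end. And what does the chelate do meanwhile? At the saddle point Ir1-N6 is 2.08 Å; it is 2.13 Å at the start and 1.94 Å at the end, and at the transition state Ir1-N2 is 2.07 Å; it is 2.12 Å at the start and 2.02 Å at the end.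

What about the energies? OrbMol v2 imitates ωB97M-V/def2-TZVPD; a small network trained at this level on similar steps corrected the electronic energies. Zero-point energy is missing from the electronic energies, while a hydrogen moves in this step. Barriers are counted from the starting form, as gas-phase electronic energy. The path from the first minimum crosses a saddle point 21.2 kcal/mol above the start. The barrier starts from one arrangement and conformer of the partners, and a lower one is not ruled out. The second minimum sits 4.3 kcal/mol above the first. The earlier and later steps of the cycle were not calculated.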